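`Fc1ccc([C@@H:6]2[CH2:3][CH:2]=[N:5]2)cc1>>Fc1ccc(/[CH:6]=[N:5]/[CH:2]=[CH2:3])cc1`

`Fc1cc(F)cc([C@@H:6]2[CH2:3][CH:2]=[N:5]2)c1>>Fc1cc(F)cc(/[CH:6]=[N:5]/[CH:2]=[CH2:3])c1`

One class holds both reactions shown: taken from left to right as drawn, either one is a four-electron ring opening of a 1-azetine.

The one change between the two reactions is the aryl group on C6: a 4-fluorophenyl group in the 4-fluorophenyl member, a 3,5-difluorophenyl group in the 3,5-difluorophenyl member. The left-hand side of each reaction is a four-membered ring of C2, C3, C6 and N5, with C2 doubly bonded to N5, a methylene at C3, and the aryl group and one hydrogen on the stereocentre C6. The right-hand side is an open chain running from the aryl group through C6, N5 and C2 to a terminal methylene at C3. C3-C6 breaks, and the ring is open. N5-C6 rises to a double bond, drawn with the aryl group and C2 on opposite sides, and the stereocentre at C6 is gone. C3-C2 rises to a double bond. C2-N5 drops to a single bond. On both sides the aryl group is bonded directly to C6, an atom whose bonds change. The fluorine atoms stand further off: in the 4-fluorophenyl member one fluorine opposite the ring carbon attached to C6, in the 3,5-difluorophenyl member two fluorines, each separated from that ring carbon by one ring atom.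

Either member's reaction energy is a difference between the reactant and the product, each at its lowest located minimum: right-hand side less left-hand side; the four numbers rest on the structures optimised at B3LYP-D3(BJ)/def2-SVP, on which the harmonic frequencies are computed at the same level; the four reaction energies are computed at B3LYP-D3(BJ)/def2-SVP for the gas phase; reaction energies are ranked with their signs, the more negative being the lower, and not ranked at 1.0 kcal/mol or less apart; in the free energies the temperature is 298.15 K and each molecule is an ideal gas at 1 atm. In electronic energy the reaction energy of the 4-fluorophenyl member is -16.2 kcal/mol and that of the 3,5-difluorophenyl member -15.0 kcal/mol; the 4-fluorophenyl member's reaction energy is the lower of the two, by 1.2 kcal/mol. For the reaction energy in free energy the calculation returns -17.0 kcal/mol for the 4-fluorophenyl member and -16.0 kcal/mol for the 3,5-difluorophenyl member: a difference of 1.0 kcal/mol, too close to call. On paper, the 3,5-difluorophenyl member's reaction forwards and the 4-fluorophenyl member's backwards add up to an exchange, whose energy is the 3,5-difluorophenyl member's reaction energy less the 4-fluorophenyl member's. As the kind of energy changes, the 4-fluorophenyl member's reaction energy shifts by -0.8 kcal/mol, the 3,5-difluorophenyl member's by -1.0 kcal/mol; that takes the difference from +1.2 kcal/mol to +1.0 kcal/mol: a change of 0.2 kcal/mol. For 313 pairs from 264 reactions of the class, the median shift of a reaction energy is 1.5 kcal/mol in size, the median change of a difference 0.4 kcal/mol; eight in ten differences change by 1.0 kcal/mol or less; 232 pairs can be ranked in electronic energy, and in free energy the ranking is unchanged in 198, reversed in none and lost, as too close, in 34; this pair is part of that count. For a pair of the class that was not counted, no correction is applied: the difference in electronic energy is taken over in free energy, and eight times out of ten that misses by 1.0 kcal/mol or less; the lower member stays the lower in 198 of 232 pairs that can be ranked; the 0.4 kcal/mol of a difference compares with 1.5 kcal/mol for a reaction energy on its own: at least double; the accuracy of the harmonic treatment is not what these counts test. Carried over unchanged, this pair's difference would be off by 0.2 kcal/mol, within the 1.0 kcal/mol allowed; the 4-fluorophenyl member lies lower in electronic energy, while in free energy no lower member can be named.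

How often such an estimate holds was counted on some computed cases of the class; for further cases it may hold less often.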